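`Br[c:3]1o[cH:2][cH:8][cH:9]1.C1CC1[CH:7]=[O:6]>>Br[C@:3]12O[C@H:2]([CH:8]=[CH:9]1)[O:6][C@H:7]2C1CC1`

`CO[c:3]1o[cH:2][cH:8][cH:9]1.C1CC1[CH:7]=[O:6]>>CO[C@:3]12O[C@H:2]([CH:8]=[CH:9]1)[O:6][C@H:7]2C1CC1`

The two reactions drawn here belong to one class: read from left to right, each is a hetero-Diels-Alder reaction of a diene with a heterodienophile.

A single substituent separates the two structures: the bromo member carries a bromine atom on C3 of the furan ring, and the methoxy member carries a methoxy group, bound through its oxygen, on that same carbon. The rest of the two drawings is shared. In each furan, C3 and C2 are the two ring carbons bonded to the ring oxygen; C9 stands next to C3 and C8 next to C2. The four carbons C3, C9, C8 and C2 make up the diene. The partner in both reactions is cyclopropanecarbaldehyde, whose carbonyl group C7-O6 is the heterodienophile, with the cyclopropyl ring on C7. Two bonds form, C3-C7 and C2-O6, and no bond breaks. C3-C9, C8-C2 and C7-O6 each drop to a single bond, and C9-C8 rises to a double bond. The varied group stands directly on a reacting atom: C3 gains a bond to C7 and keeps its substituent. Each product is a bridged bicycle of seven ring atoms with C2 and C3 as bridgeheads, linked by the furan oxygen, by C8 and C9, and by O6 and C7; the bromine atom or the methoxy group sits on bridgehead C3.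

The level B3LYP-D3(BJ)/def2-SVP and the gas phase apply to every barrier here; each structure is optimised at B3LYP-D3(BJ)/def2-SVP, and the harmonic frequencies are computed on it at the same level; two barriers that lie 1.0 kcal/mol or less apart count as too close to call; either member's barrier starts from the separated molecules; a zero-point-corrected energy holds the electronic energy and the zero-point energy of the harmonic vibrations. The members are compared by their exo transition states, and the endo ones are left out. In electronic energy the calculation gives 27.1 kcal/mol for the bromo member and 29.0 kcal/mol for the methoxy member; between the two lies a gap of 1.9 kcal/mol, the bromo member being the lower. The barriers in the zero-point-corrected energy are 28.3 kcal/mol for the bromo member and 30.1 kcal/mol for the methoxy member; the gap is 1.8 kcal/mol, and the lower barrier is the bromo member's. Going from electronic energy to the zero-point-corrected energy, the barrier of the bromo member moves by +1.2 kcal/mol, that of the methoxy member by +1.1 kcal/mol; taken as the methoxy member's barrier less the bromo member's, the gap is +1.9 kcal/mol in electronic energy and +1.8 kcal/mol in the zero-point-corrected energy, a move of 0.1 kcal/mol. Among 509 counted pairs that 516 reactions of the class form, the sizes of the moves have these medians: 2.1 kcal/mol for a barrier, 0.2 kcal/mol for a gap; for eight of ten gaps the move is 0.4 kcal/mol or less; where the gap is called in electronic energy, in 357 pairs, the order holds in the zero-point-corrected energy in 344, turns in none and is too close to call in 13; the count takes in this pair too. For a further pair of this class, what the gap is in electronic energy serves as the estimate in the zero-point-corrected energy, and eight of ten stay within 0.4 kcal/mol of that; against a gap's 0.2 kcal/mol, a barrier's own median move is 2.1 kcal/mol: twice as much or more; how true the harmonic treatment is lies outside these numbers. With 0.1 kcal/mol, the move of this pair's gap lies within the allowance of 0.4 kcal/mol; the bromo member has the lower barrier in electronic energy and in the zero-point-corrected energy alike: the order holds.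

How often such an estimate holds was counted on some computed cases of the class; for further cases it may hold less often.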